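How high is the barrier for this ring closure, and how close can a forecast from the structures alone come?

Let us begin with what the forecaster could see: the two structures, the bonds that change, the level, the medium and what was asked. It could see no number from the calculation. Here is the reaction as drawn: `CCC[C:5]#[N+:6][S-:8].CS[CH:9]=[CH2:2]>>CCC[C:5]1=[N:6][S:8][C@H:9](SC)[CH2:2]1`. The step drawn here, read from left to right, is a 1,3-dipolar cycloaddition of a nitrile sulfide to an alkene. Partner A is `CCC[C:5]#[N+:6][S-:8]`, which bears C5, N6 and S8, and partner B is `[CH2:2]=[CH:9]SC`, which bears C2 and C9.

Read the drawing slowly. C5 carries the propyl chain, and N6 stands between C5 and S8. The vinyl group has a methylene end, C2, and a second carbon, C9, which bears the methylthio group. C5-C2 forms, S8-C9 forms, C5-N6 drops from a triple to a double bond, and C2-C9 drops to a single bond. The product holds a five-membered ring.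

The forecaster reasoned that the sulfur substituent should make C2 the electron-rich end of the alkene. It reasoned that C5 should be electrophilic and S8 nucleophilic. The forecaster concluded that C5-C2 should be the tighter contact. It also argued that carbon-sulfur bonds should be longer than carbon-carbon bonds, so S8-C9 should be the longer distance. The forecaster judged nitrile sulfides to be reactive, and it expected a strongly exergonic closure, so the transition state should sit early on the path. The forecaster expected the entropy cost of bringing two molecules together to add to the electronic barrier.

Now we turn to the calculation. What follows is free energy (harmonic, 1 atm) at ωB97M-V/def2-TZVP on geometries from B3LYP-D3(BJ)/def2-SVP in the gas phase wherever nothing else is named, with each barrier counted from the separated molecules. The path runs in one stage. For the climb, the calculation gives a 21.8 kcal/mol barrier in free energy (harmonic, 1 atm) above the separated molecules at ωB97M-V/def2-TZVP//B3LYP-D3(BJ)/def2-SVP in the gas phase. The blind forecast of 22.0 kcal/mol for the barrier in free energy (harmonic, 1 atm) above the separated molecules at ωB97M-V/def2-TZVP//B3LYP-D3(BJ)/def2-SVP in the gas phase lies 0.2 kcal/mol over the calculated value and counts as a hit. Across the whole step stands a -33.1 kcal/mol reaction energy in free energy (harmonic, 1 atm) between the separate, relaxed molecules of the two sides at ωB97M-V/def2-TZVP//B3LYP-D3(BJ)/def2-SVP in the gas phase.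

How is the cost shared between the partners at the saddle point? The electronic distortion energy of partner A at B3LYP-D3(BJ)/def2-SVP in the gas phase, 14.2 kcal/mol, is larger than that of partner B, 4.2 kcal/mol. Against that stands an electronic interaction energy of -18.0 kcal/mol between the two distorted partners at the transition state at B3LYP-D3(BJ)/def2-SVP in the gas phase. Turning to the frontier orbitals, the gap from the HOMO of partner A to the LUMO of partner B at B3LYP-D3(BJ)/def2-SVP, 5.7 eV, and the gap from the HOMO of partner B to the LUMO of partner A at B3LYP-D3(BJ)/def2-SVP, 5.6 eV, are about the same.

Now look at the geometry, beginning with the carbon-carbon contact. The optimised structure has a C5-C2 distance of 2.15 Å at the transition state. The forecast of 2.25 Å for C5-C2 is 0.10 Å longer than the calculated value and counts as a hit. The product end of the path has a C5-C2 distance of 1.52 Å at the product end of the path. The sulfur-carbon contact is the other distance to read, and the saddle point has an S8-C9 distance of 2.98 Å at the transition state. The forecast of 2.55 Å for S8-C9 is 0.43 Å shorter than the calculated value. The closed ring has an S8-C9 distance of 1.86 Å at the product end of the path.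

How far have the bonds come at the saddle point? Charges are IAO charges and bond orders are Wiberg bond orders in the IAO basis, at B3LYP-D3(BJ)/def2-SVP. The two forming bonds show a bond order of 0.33 for C5-C2 at the transition state and a bond order of 0.20 for S8-C9. Beside them stand a bond order of 2.18 for C5-N6 and a bond order of 1.59 for C2-C9. C5-C2 stands at 33% of its change in bond order, and S8-C9 stands at 21% of its change in bond order. The two forming bonds have made 27% of their change in bond order on average, with a synchronicity of 0.77 at the transition state. On the position of the saddle point along the path, the blind forecast that the transition state would be early holds: the saddle point is early.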